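`COC(=O)[C:5]1=[C:9](Oc2ccccc2)[N:4](C)[C:3](=[O:1])[C:10]1=[O:7]`

The bonds that have to be broken are N4-C3 and C3-C10, in `COC(=O)[C:5]1=[C:9](Oc2ccccc2)[N:4](C)[C:3](=[O:1])[C:10]1=[O:7]>>COC(=O)[C:5](/[C:9](Oc1ccccc1)=[N:4]/C)=[C:10]=[O:7].[C-:3]#[O+:1]`. As drawn, from left to right, this step is a loss of carbon monoxide from a pyrrole-2,3-dione to an imidoylketene.

The reactant, `COC(=O)[C:5]1=[C:9](Oc2ccccc2)[N:4](C)[C:3](=[O:1])[C:10]1=[O:7]`, is a five-membered ring of C5, C9, N4, C3 and C10. Going round it from C5, there is a carbon-carbon double bond between C5 and C9, then N4 joined to C9 and C3, and then two neighbouring carbonyl carbons, C3 carrying O1 and C10 carrying O7. C10 closes the ring by its single bond to C5. C5 bears the methyl ester group, C9 bears a phenoxy group through its oxygen, and N4 bears a methyl group.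

C3 is the atom shared by the two breaking bonds, and its one other neighbour is O1. With N4-C3 and C3-C10 broken, C3 leaves the ring with O1 alone, as the carbon monoxide `[C-:3]#[O+:1]`, and C3-O1 rises to a triple bond. The atoms left behind no longer form a cycle. They make an open chain that runs N4, C9, C5, C10, O7, and this chain is the imidoylketene `C/[N:4]=[C:9](\Oc1ccccc1)[C:5](=[C:10]=[O:7])C(=O)OC`. Along it, N4-C9 rises to a double bond, C5-C9 drops to a single bond, and C10-C5 rises to a double bond. C10-O7 is drawn as a double bond on both sides of the arrow. In the product, C10 has just C5 and O7 as neighbours.

No new bond forms between atoms that were apart in the reactant: besides the two bonds lost, every change is one of order along a bond that is already there. All three substituents stay where they were drawn. N4, one end of the breaking N4-C3 bond, keeps its methyl group and stays joined to C9, which keeps the phenoxy group. C10, one end of the breaking C3-C10 bond, stays joined to C5, which keeps the ester group. Each end of the departing unit therefore has a substituted atom on it or next to it. The path from the saddle point runs down to the reactant at one end and to the two products at the other.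

Energies are electronic, at B3LYP-D3(BJ)/def2-SVP in the gas phase, counted from the minimum at the reactant end of the path; how far a bond has come means the share made of its change in Wiberg bond order between the path's two ends. The step has a barrier of 42.7 kcal/mol and a reaction energy of +32.5 kcal/mol. The saddle point in numbers: N4-C3 2.11 Å (bond order 0.30) and C3-C10 2.22 Å (bond order 0.27). On the mean the two breaking bonds have come 71% of their way at the saddle point; the 128 steps of its class computed alike show a median of 74%, eight of ten between 72% and 77%: this step lies at the lower edge of that span, within a point of its end. Halved at the median of their reaction energies, +37.8 kcal/mol, these steps show a median of 73% at the saddle points of the less uphill half and of 75% in the other half: in this class the bonds have come less far at the saddle points of the less uphill steps; this step is of the less uphill half. Taken class by class, 116 classes computed alike: the classes' saddle points lie at a median of 27% in the third with the most downhill median reaction energies (-107.7 kcal/mol to -31.9 kcal/mol), 40% in the middle third, 51% in the third at the uphill end (-6.0 kcal/mol to +37.8 kcal/mol); this step's class, at +37.8 kcal/mol, belongs to the last third; for related steps textbooks know this direction, the more downhill the earlier the saddle point, as the Hammond postulate. Eight of ten or more of the steps of this step's class keep within 3 points of its median; allow for as much on a next step of the class; less far the less uphill that next step is. This step's reaction energy is better taken from ωB97M-V/def2-TZVP, which on the same geometries gives +24.0 kcal/mol. At ωB97M-V/def2-TZVP the median reaction energy for this step's class would be about +29 kcal/mol in place of +37.8 kcal/mol.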